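Two small molecules, `O=[C:2]=[C:9](F)F` and `C[C:7]#[C:5]C(F)F`, can close up to a ring in two ways, and what differs between the paths is which carbon goes to which. The molecule `O=[C:2]=[C:9](F)F` has C2 bonded to the oxygen and C9 bonded to two fluorines, with a double bond between these two carbons. The molecule `C[C:7]#[C:5]C(F)F` has a triple bond between C7 and C5; C7 carries a methyl group and C5 a difluoromethyl group. In the names of the paths, C2 is the carbonyl carbon, C7 the lighter-group carbon and C5 the heavier-group carbon.

The lighter-group path, drawn as `O=[C:2]=[C:9](F)F.C[C:7]#[C:5]C(F)F>>C[C:7]1=[C:5](C(F)F)[C:9](F)(F)[C:2]1=O`, puts C2 onto C7 and C9 onto C5: the new bonds are C2-C7 and C9-C5. The heavier-group path, drawn as `O=[C:2]=[C:9](F)F.C[C:7]#[C:5]C(F)F>>C[C:7]1=[C:5](C(F)F)[C:2](=O)[C:9]1(F)F`, crosses the pairing: its new bonds are C2-C5 and C9-C7. Either way, C9-C2 drops to a single bond, and the triple bond of the starting molecule ends up as the double bond of the ring.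

The products are `CC1=C(C(F)F)C(F)(F)C1=O` and `CC1=C(C(F)F)C(=O)C1(F)F`, two isomers, each with a four-membered ring. In `CC1=C(C(F)F)C(F)(F)C1=O` the ring carbonyl stands next to the carbon with the methyl group; in `CC1=C(C(F)F)C(=O)C1(F)F` it stands next to the carbon with the difluoromethyl group. For someone choosing between these two ring isomers, that position of the carbonyl is the whole point of the question.

By bond order is meant the Wiberg bond order in the IAO basis, at B3LYP-D3(BJ)/def2-SVP. With that measure in hand, three things are open. How far has each new bond come at each transition state? How high is each barrier? Do the two rings end at different energies?

Take the pairing of C2 with C7 and C9 with C5. C2-C7 stands at 38% of its change in bond order at the transition state of the lighter-group carbon to carbonyl carbon path, and C9-C5 stands at 11% of its change in bond order.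

Now the other pairing, C2 with C5 and C9 with C7. C2-C5 stands at 33% of its change in bond order at the transition state of the heavier-group carbon to carbonyl carbon path, and C9-C7 stands at 8% of its change in bond order.

With both transition states in view, the barriers come next. Unless something else is named, an energy here is an electronic energy at ωB97M-V/def2-TZVP on geometries from B3LYP-D3(BJ)/def2-SVP in the gas phase and a barrier is counted from the complex of the two partners. From the lighter-group carbon to carbonyl carbon path to the heavier-group carbon to carbonyl carbon path the barrier in electronic energy above the complex of the two partners at ωB97M-V/def2-TZVP//B3LYP-D3(BJ)/def2-SVP in the gas phase goes down by 2.7 kcal/mol, from 13.5 kcal/mol to 10.8 kcal/mol. On the fork itself, the heavier-group carbon to carbonyl carbon path is favoured over the lighter-group carbon to carbonyl carbon path, of the paths computed.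

Now the two transition states side by side, one question at a time. How far has the bond making gone on average? The mean share of their change in bond order that the two forming bonds have made at the transition state of the lighter-group carbon to carbonyl carbon path, 25%, and that at the transition state of the heavier-group carbon to carbonyl carbon path, 20%, are about the same. And which new bond has come further on each path? At the transition state of the lighter-group carbon to carbonyl carbon path, C9-C5 is less advanced than C2-C7, and C2-C5 is further along than C9-C7 at the transition state of the heavier-group carbon to carbonyl carbon path. How evenly do the two bonds share the work? The synchronicity at the transition state of the heavier-group carbon to carbonyl carbon path, 0.38, is smaller than that at the transition state of the lighter-group carbon to carbonyl carbon path, 0.44. Where along the way do the saddle points stand? The transition state is early in both paths.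

That leaves the two rings themselves. The reaction energy in electronic energy between the minima at the two ends of the path at ωB97M-V/def2-TZVP//B3LYP-D3(BJ)/def2-SVP in the gas phase on the lighter-group carbon to carbonyl carbon path, -69.7 kcal/mol, and that on the heavier-group carbon to carbonyl carbon path, -70.5 kcal/mol, are about the same.

A second set of barriers sits beside the gap given above, from the method used for the geometries. The calculation shows a barrier of 10.9 kcal/mol in electronic energy above the complex of the two partners at B3LYP-D3(BJ)/def2-SVP in the gas phase on the lighter-group carbon to carbonyl carbon path. Beside it stands a barrier of 8.0 kcal/mol in electronic energy above the complex of the two partners at B3LYP-D3(BJ)/def2-SVP in the gas phase on the heavier-group carbon to carbonyl carbon path.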